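A: What is each labelled atom in `[H]/[N:9]=[C:2](/[CH:10]=[C:7](/C)O)[NH2:11]>>C[C:7](O)([CH:10]=[C:2]=[NH:9])[NH2:11]`? C2 is the carbon of an amidine unit. It holds a double bond to N9 and single bonds to N11 and to C10. N9 is the imine nitrogen and carries one hydrogen. N11 is the nitrogen of the amino group.

B: And the carbon end of the chain?

A: C10 is a methine carbon, joined by a double bond to C7. C7 carries a methyl group and a hydroxyl group. The reactant as drawn is an enol joined to an amidine, an open chain with no formal charge.

B: Now `N#C[C@H:12]1C[NH:3]1>>N#C[C-:12]1C[NH2+:3]1`. What are the named atoms there?

A: The molecule is a three-membered ring of one nitrogen and two carbons, with a cyano group on one of the carbons. C12 is the ring carbon that bears the cyano group, and H12 is the hydrogen on it. N3 is the ring nitrogen, bonded directly to C12 and carrying a hydrogen of its own.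

B: Back to the first reaction, then. Which bonds change?

A: The amino group moves along the chain. C7-N11 forms and C2-N11 breaks. C7-C10 drops to a single bond, and C2-C10 rises to a double bond. In the product C7 has four single bonds: to the methyl group, the hydroxyl group, N11 and C10. C2 now stands between two double bonds, one to C10 and one to N9.

B: What shape does the transition state take?

A: Four of the five named atoms form a ring there: C7, C10, C2 and N11. A bond that changes only in its computed order, C2-N9, lies outside that ring; it is drawn as a double bond on both sides.

B: And the second reaction?

A: Only the hydrogen moves. N3-H12 forms and C12-H12 breaks. The ring and the cyano group stand on both sides of the arrow. At the end N3 carries two hydrogens and a formal positive charge, and C12 carries a formal negative charge and no hydrogen.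

B: Put the two side by side from the drawings alone.

A: In each, one bond forms and one breaks, and a group leaves one atom for another in the same molecule. The migrating group is an amino group in one case and a hydrogen atom in the other. The amino group travels between two carbons with a third carbon between them. The hydrogen travels between two atoms that are bonded to each other. One product is neutral at every atom, and the other is drawn with two formal charges. One reaction rearranges double bonds along a chain, and the other leaves every drawn multiple bond where it was.

B: They differ in many ways, then. Which feature is named for the comparison?

A: On that count, in the second reaction a hydrogen is among the atoms whose bonds form or break, in the first reaction none is; both start from one molecule and end as one.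

B: At which level do the energies stand, and from where are they counted?

A: All barriers here stand at ωB97M-V/def2-TZVP on geometries from B3LYP-D3(BJ)/def2-SVP in the gas phase; each barrier is counted from the minimum at the reactant end of the path.

A: Zero-point and thermal terms come from the frequencies at B3LYP-D3(BJ)/def2-SVP, at 298.15 K.

A: The first reaction's barrier in kcal/mol: electronic energy 63.1; with zero-point energy 61.3; enthalpy 60.8; free energy (harmonic, 1 atm) 62.0; free energy (low modes after Grimme, 1 M) 61.9.

A: From electronic energy to free energy, the second reaction's barrier in kcal/mol reads 62.7, 59.2 (zero-point energy added), 59.3 (enthalpy), 59.1 (free energy, harmonic, 1 atm), 59.1 (free energy, low modes after Grimme, 1 M).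

B: What does the zero-point energy do to each barrier?

A: In the computed frequencies, zero-point energy shifts the second reaction's barrier by -3.5 kcal/mol and the first reaction's by -1.8 kcal/mol; 1.7 kcal/mol lies between the two steps, and the lower one is the second reaction's.

B: And the step from enthalpy to free energy?

A: Here going from enthalpy to free energy (harmonic, 1 atm) moves the first reaction's barrier by +1.2 kcal/mol and the second reaction's by -0.2 kcal/mol: the first reaction's step is the higher by 1.4 kcal/mol.

B: How do these zero-point steps sit among other computed reactions of the same sort?

A: Against its own group, the first reaction's zero-point step, -1.8 kcal/mol, lies between the first and the last tenth of the 4,051 computed reactions from one molecule with no hydrogen among the atoms whose bonds form or break: median -1.8 kcal/mol, first and last tenth -3.3 kcal/mol and -0.8 kcal/mol.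

A: For the hydrogen shift, -3.5 kcal/mol is the second reaction's zero-point step; the 2,900 computed reactions from one molecule with a hydrogen among the atoms whose bonds form or break have a median of -3.7 kcal/mol, with the first tenth at -5.5 kcal/mol and the last at -2.6 kcal/mol: it lies between the two tenths.

B: Does the change of standard state matter?

A: From 1 atm to 1 M neither free-energy barrier moves: in each reaction one species becomes one saddle point.

B: Where does that leave the two barriers relative to each other?

A: The calculation finds that the two barriers, within 1.0 kcal/mol of each other in electronic energy, lie 2.8 kcal/mol apart in free energy (low modes after Grimme, 1 M), the first reaction's the higher.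

B: How often does a pair of this kind show that ordering of zero-point steps?

A: As in 81 of 100 pairs of this kind, the reaction with a hydrogen among the atoms whose bonds form or break has the lower zero-point step.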